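`C[S@@:1](=[O:5])[CH2:8][CH2:6]C=O>>C[S:1][OH:5].O=C[CH:6]=[CH2:8]`

`C[S@@:1](=[O:5])[CH2:8][CH2:6]c1cccc(C#N)c1>>C[S:1][OH:5].N#Cc1cccc([CH:6]=[CH2:8])c1`

Taken from left to right as drawn, each of the two reactions is a sulfoxide syn elimination.

The formyl member and the 3-cyanophenyl member share one reacting framework. The left-hand side of each is a single molecule, in which S1 carries a methyl group, O5 and the methylene carbon C8, and C8 is joined to C6, which bears H6. The right-hand side of each is two separate molecules. One is identical in the two reactions: `C[S:1][OH:5]`, a chain running from the methyl group through S1 and O5 to H6. The other is an alkene built from C6, C8 and the group on C6. The bond changes are also common to both reactions: H6-O5 forms, H6-C6 breaks, C8-S1 breaks, S1-O5 drops to a single bond, and C6-C8 rises to a double bond. The one group that is changed is the group on C6, an atom whose bonds change. In the formyl member, the carbon of the formyl group is bonded directly to C6 on both sides. In the 3-cyanophenyl member, a benzene ring is joined to C6 through a ring carbon on both sides, and the cyano group stands further off, on the ring position meta to that carbon.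

In the solvent model no structure is relaxed again: reactants and products stand as optimised in the gas phase; lower means more negative or less positive, and a lower member is named only where the two differ by more than 1.0 kcal/mol; neither the kind of energy nor the level changes: each number is an electronic reaction energy at B3LYP-D3(BJ)/def2-SVP; right-hand side less left-hand side, taken between the separate, relaxed molecules of the two sides: that is either member's reaction energy. The formyl member's reaction energy in the gas phase amounts to 11.4 kcal/mol, the 3-cyanophenyl member's to 11.4 kcal/mol, one and the same value to the tenth: no lower member is named. For the reaction energy in a conductor-like polarizable continuum model of acetonitrile the calculation returns 10.9 kcal/mol for the formyl member and 12.2 kcal/mol for the 3-cyanophenyl member, so that the formyl member lies 1.3 kcal/mol lower. The difference, the 3-cyanophenyl member's reaction energy less the formyl member's, is itself a reaction energy: that of a formal exchange, the 3-cyanophenyl member's reaction run forwards and the formyl member's run backwards. The shifts from the gas phase to the conductor-like model of acetonitrile are -0.5 kcal/mol (the formyl member) and +0.8 kcal/mol (the 3-cyanophenyl member); that takes the difference from 0.0 kcal/mol to +1.3 kcal/mol: a change of 1.3 kcal/mol. For 80 counted pairs from 76 reactions of the class, the median shift of a reaction energy is 0.8 kcal/mol in size, the median change of a difference 0.9 kcal/mol; eight in ten differences change by 1.9 kcal/mol or less; ranking is possible in the gas phase for 46 pairs: in the conductor-like model of acetonitrile the ranking comes out the same in 37, opposite in none, too close to call in 9; this pair was itself counted for the class. For a pair of the class that was not counted, take the difference as it stands in the gas phase and use that value in the conductor-like model of acetonitrile: eight pairs out of ten stay within 1.9 kcal/mol; the lower member stays the lower in 37 of 46 pairs that can be ranked; here the difference is no steadier than a single reaction energy, whose median shift is 0.8 kcal/mol against 0.9 kcal/mol; the counts compare one setting with the other and give no verdict on the continuum model. This pair's own difference changes by 1.3 kcal/mol between the two settings, within the rule's 1.9 kcal/mol; the call is too close in the gas phase; in the conductor-like model of acetonitrile the lower reaction energy belongs to the formyl member.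

How often such an estimate holds was counted on some computed cases of the class; for further cases it may hold less often.

B3LYP-D3(BJ)/def2-SVP puts the gas-phase reaction energies too low: on the same geometries ωB97M-V/def2-TZVP gives +17.4 kcal/mol for the formyl member and +18.6 kcal/mol for the 3-cyanophenyl member. By those values the formyl member has the lower reaction energy.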